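I look at the groups first. In `CC[C:2](C)=[C:8]=O`, C2 carries an ethyl and a methyl group and is double-bonded to C8, and C8 carries the oxygen. In `O=[C:5]=[CH:3]Br`, C3 carries a bromine and a hydrogen and is double-bonded to C5, and C5 carries the other oxygen. The product side is `CC[C@@:2]1(C)[C:8](=O)[C@@H:3](Br)[C:5]1=O`. It holds a four-membered ring with two ketone groups across from each other. I read the new connections off the labels. C2-C5 forms, and C8-C3 forms. C2-C8 drops to a single bond, and C3-C5 drops to a single bond. The step drawn here, read from left to right, is a [2+2] cycloaddition of two ketenes to a cyclobutane-1,3-dione.

How high is the climb? The forecaster reasoned that the ethyl and methyl groups would push density toward C2 and make it the nucleophilic end. It thought the bromine would make C5 strongly electrophilic. The forecaster judged that ketenes in the gas phase would react slowly and need clear activation. It also expected the groups on C2 and the bromine at C3 to work against the approach. Where does the step end? The forecaster reasoned that trading pi bonds for sigma bonds should be clearly downhill. It thought the four-membered ring and the loss of the cumulated systems would take back part of that gain, but it was mistaken about the cumulated systems, whose loss helps to drive ketene cycloadditions.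

I commit to a convention now: unless something else is named, an energy here is an electronic energy at ωB97M-V/def2-TZVP on geometries from B3LYP-D3(BJ)/def2-SVP in the gas phase, and a barrier is counted from the separated molecules. With that fixed, I ask for the height of the saddle point. The calculation gives an 8.1 kcal/mol barrier in electronic energy above the separated molecules at ωB97M-V/def2-TZVP//B3LYP-D3(BJ)/def2-SVP in the gas phase. The blind forecast of 26.0 kcal/mol for the barrier in electronic energy above the separated molecules at ωB97M-V/def2-TZVP//B3LYP-D3(BJ)/def2-SVP in the gas phase was 17.9 kcal/mol too high.

Next I move the zero. The step then shows a 13.1 kcal/mol barrier in electronic energy above the complex of the two partners at ωB97M-V/def2-TZVP//B3LYP-D3(BJ)/def2-SVP in the gas phase. I want the distance between the two zeros, and I take it with the method that made the geometries. Counted from the complex of the two partners the barrier in electronic energy at B3LYP-D3(BJ)/def2-SVP in the gas phase is 7.4 kcal/mol higher than counted from the separated molecules. Keep basis-set superposition in mind: with a double-zeta basis, partners that sit close use each other's basis functions, so the complex and the saddle point both come out a few kcal/mol too low relative to the separated molecules.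

Now I hold the structures still and swap the method. Keeping the structures of the saddle point and of the minima on both sides as B3LYP-D3(BJ)/def2-SVP gave them, the barrier in electronic energy above the separated molecules in the gas phase is 4.5 kcal/mol at B3LYP-D3(BJ)/def2-SVP, 10.2 kcal/mol at B3LYP/6-31G(d), 7.6 kcal/mol at B3LYP-D3(BJ)/def2-TZVP, 6.5 kcal/mol at ωB97X-D/def2-SVP and 8.1 kcal/mol at ωB97M-V/def2-TZVP. I measure each change against the method of the geometries. Going from B3LYP-D3(BJ)/def2-SVP to B3LYP/6-31G(d)//B3LYP-D3(BJ)/def2-SVP, in electronic energy in the gas phase, raises the barrier, counted from the separated molecules, by 5.7 kcal/mol. Next, going from B3LYP-D3(BJ)/def2-SVP to B3LYP-D3(BJ)/def2-TZVP//B3LYP-D3(BJ)/def2-SVP, in electronic energy in the gas phase, raises the barrier, counted from the separated molecules, by 3.1 kcal/mol. Then, going from B3LYP-D3(BJ)/def2-SVP to ωB97X-D/def2-SVP//B3LYP-D3(BJ)/def2-SVP, in electronic energy in the gas phase, raises the barrier, counted from the separated molecules, by 2.0 kcal/mol.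

I add the continuum media last, two models for each solvent. Going from the gas phase to a conductor-like polarizable continuum model of acetonitrile at B3LYP-D3(BJ)/def2-SVP, in electronic energy, lowers the barrier, counted from the separated molecules, by 6.9 kcal/mol. Next, going from the gas phase to the SMD (solvation model based on density) continuum model of acetonitrile at B3LYP-D3(BJ)/def2-SVP, in electronic energy, lowers the barrier, counted from the separated molecules, by 7.1 kcal/mol. Then, going from the gas phase to a conductor-like polarizable continuum model of toluene at B3LYP-D3(BJ)/def2-SVP, in electronic energy, lowers the barrier, counted from the separated molecules, by 3.5 kcal/mol. Last, going from the gas phase to the SMD (solvation model based on density) continuum model of toluene at B3LYP-D3(BJ)/def2-SVP, in electronic energy, lowers the barrier, counted from the separated molecules, by 2.6 kcal/mol.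

Now I follow the step to its end. The step delivers a reaction energy of -34.4 kcal/mol in electronic energy between the separate, relaxed molecules of the two sides at ωB97M-V/def2-TZVP//B3LYP-D3(BJ)/def2-SVP in the gas phase. The blind forecast of -24.0 kcal/mol for the reaction energy in electronic energy between the separate, relaxed molecules of the two sides at ωB97M-V/def2-TZVP//B3LYP-D3(BJ)/def2-SVP in the gas phase was 10.4 kcal/mol too high. The path itself has a reaction energy of -29.4 kcal/mol in electronic energy between the minima at the two ends of the path at ωB97M-V/def2-TZVP//B3LYP-D3(BJ)/def2-SVP in the gas phase. Its minima also show a reaction energy of -27.1 kcal/mol in electronic energy between the minima at the two ends of the path at B3LYP-D3(BJ)/def2-SVP in the gas phase.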